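`Fc1c(F)c(F)c([N+:5]([CH-:2][CH:9]=[CH2:1])=[CH2:8])c(F)c1F`

Reading the drawing: a pentafluorophenyl ring sits on N5, and both ring carbons next to the one bonded to N5 carry fluorine. N5 also joins the two carbon arms of the molecule. The reaction as drawn: `Fc1c(F)c(F)c([N+:5]([CH-:2][CH:9]=[CH2:1])=[CH2:8])c(F)c1F>>Fc1c(F)c(F)c([N:5]2[CH:2]=[CH:9][CH2:1][CH2:8]2)c(F)c1F`. As drawn, from left to right, this step is a 1,5-electrocyclisation of a C-vinyl azomethine ylide.

Left side first. The reactant is a single neutral molecule with two formal charges, plus on N5 and minus on C2. N5 has a double bond to C8, a methylene end with two hydrogens. Its single bond to the chain goes to C2, which holds one hydrogen and is bonded to C9. C9 also holds one hydrogen and is double-bonded to C1, the other methylene end. Read from end to end, the open chain runs C8, N5, C2, C9, C1: five atoms, with a methylene carbon at each terminus.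

Now the right side. The product carries no formal charges. It is a five-membered ring of one nitrogen and four carbons, with one carbon-carbon double bond in the ring and the pentafluorophenyl group on the nitrogen.

The new bond is C8-C1, a single bond between the two methylene ends, and it closes the ring. The drawing breaks no bond outright. N5-C8 drops to a single bond. C9-C1 drops to a single bond. C2-C9 rises to a double bond. On the product side, N5 has three single bonds: to the aryl ring, to C2 and to C8.

By reaction energy is meant the difference between the reactant and the product, each at its lowest located minimum; the energies are electronic, in the gas phase; only the level of the energy changes: the geometries are those of B3LYP-D3(BJ)/def2-SVP. From B3LYP-D3(BJ)/def2-SVP to ωB97M-V/def2-TZVP this step's reaction energy goes from -45.3 kcal/mol to -50.3 kcal/mol; that is a shift of -5.0 kcal/mol. Within the class, over 124 counted steps, the same change of level shifts the reaction energy by -6.4 kcal/mol in the median, by -8.1 kcal/mol to -3.9 kcal/mol in eight of ten; this step is among those counted and lies inside that span. For a further step in this class, its reaction energy at B3LYP-D3(BJ)/def2-SVP less 6.4 kcal/mol stands for the one at ωB97M-V/def2-TZVP; the margin is 2.5 kcal/mol, as far as that span reaches from the median; the margin is on the shift between the two levels alone, not on how accurate either level is. Worked on this step, -45.3 kcal/mol less 6.4 kcal/mol makes -51.7 kcal/mol, against -50.3 kcal/mol at ωB97M-V/def2-TZVP, 1.4 kcal/mol away, inside the margin.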